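Bonds to make and break, read from the labels in `C[Si](C)(C)[C@@:9]1(C)[CH2:4][C:7](=O)[CH2:8]1>>C[Si](C)(C)[C:9](C)=[CH2:8].O=[C:7]=[CH2:4]`. The step drawn here, read from left to right, is a [2+2] cycloreversion of a cyclobutanone to a ketene and an alkene. The reactant is a ketone built on a four-membered ring of carbons. Going round it gives C9, C4, C7, C8 and back to C9. C7 is the carbonyl carbon, and C9 is the ring carbon opposite it. C4 and C8 are the methylene carbons between them. Two bonds break: C4-C9 and C8-C7. These are opposite edges of the ring and share no atom, so the ring comes apart into two fragments. One fragment holds C4 and C7 with the carbonyl oxygen, and the other holds C8 and C9. Each leaves as a molecule of its own. No pair of atoms gets a link it lacked in the reactant: what is new on the product side is double-bond character. C4-C7 rises to a double bond. That fragment is the ketene, where C7 has one double bond to C4 and another to oxygen, with C4 as the methylene end. C9-C8 rises to a double bond. That fragment is the alkene, with C8 as its methylene end. C9 is the alkene's other end and carries a methyl group and a trimethylsilyl group. The class is one in which one molecule becomes two; geometries, harmonic frequencies and energies are all computed at B3LYP-D3(BJ)/def2-SVP in the gas phase; a reaction energy here is the product side's energy less the reactant side's, taken between the separate, relaxed molecules of the two sides. A correction of -4.5 kcal/mol leads from this step's reaction energy of 25.6 kcal/mol in electronic energy to 21.1 kcal/mol with zero-point energy. Every vibration keeps some energy even at absolute zero, its zero-point energy; one molecule ends as two, so some vibrations have turned into free motion, and the product side holds less zero-point energy. Across all classes, over 8,144 computed steps in which one molecule becomes two (none larger than 24 non-hydrogen atoms), the corrections have their median at -3.8 kcal/mol; -5.0 kcal/mol to -2.4 kcal/mol holds four in five; without a class to go by, the estimate is the electronic reaction energy less 3.8 kcal/mol, give or take 1.4 kcal/mol. Narrowed to this class (53 counted steps) the median correction is -4.6 kcal/mol and four in five fall between -5.0 kcal/mol and -4.4 kcal/mol; the step told here stands inside that range. The reaction energy with zero-point energy of a further step of this class is estimated by its electronic reaction energy less 4.6 kcal/mol, the margin being 0.4 kcal/mol, as far as that range reaches from the median; a margin here is on the correction alone, not on the reaction energy's own accuracy. The coarser rule, worked on this step, gives 21.8 kcal/mol where the calculation has 21.1 kcal/mol: 0.7 kcal/mol apart, inside the coarser rule's margin of 1.4 kcal/mol. The class's rule on this step: 25.6 kcal/mol less 4.6 kcal/mol gives 21.0 kcal/mol, 0.1 kcal/mol from the computed 21.1 kcal/mol, inside the class's margin of 0.4 kcal/mol; on this step the class's rule is the closer of the two.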